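`O=[C:4]1[CH2:3][C@H:8](c2ccco2)[CH2:2]1`

A furan ring is attached to C8 of a cyclobutanone, and the carbonyl carbon C4 stands across the four-membered ring from C8: `O=[C:4]1[CH2:3][C@H:8](c2ccco2)[CH2:2]1>>O=[C:4]=[CH2:3].c1coc([CH:8]=[CH2:2])c1`.

As drawn, from left to right, this step is a [2+2] cycloreversion of a cyclobutanone to a ketene and an alkene.

The reactant `O=[C:4]1[CH2:3][CH:8](c2ccco2)[CH2:2]1` has one ring of four carbons. Read around it, the atoms are C4, C3, C8 and C2, and C2 is bonded back to C4. C4 carries a doubly bonded oxygen and no hydrogen. C3 and C2 are methylene carbons, each with two hydrogens, and each stands between C4 and C8. C8 carries one hydrogen and the furan ring. The furan ring is bonded to C8 through the ring carbon next to its oxygen, and none of its own bonds changes in this step. No hydrogen changes its carbon either.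

All four bonds of the cyclobutanone ring have a part in the step. Two of them, on opposite sides of the ring, break: C3-C8 and C2-C4. C3-C8 joins a methylene carbon to the carbon with the furan ring, and C2-C4 joins the other methylene carbon to the carbonyl carbon. The remaining two bonds, C3-C4 and C8-C2, each rise to a double bond. The ring is divided into two fragments of two carbons each: C3 and C4 with the oxygen, and C8 and C2 with the furan ring.

Two molecules result, `[CH2:3]=[C:4]=O` and `[CH2:2]=[CH:8]c1ccco1`. In the ketene, C4 bears the oxygen and a new double bond to C3, and C3 is a methylene end. In the alkene, the new double bond joins C2, also a methylene end, to C8, which bears its hydrogen and the furan ring.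

In this class one molecule passes through the saddle point; level, geometries and harmonic frequencies: B3LYP-D3(BJ)/def2-SVP; an ideal gas, 298.15 K, 1 atm; barriers count from the reactant at its lowest located minimum.

The Gibbs free energy of activation is the electronic barrier plus the changes in zero-point energy and thermal enthalpy, plus the entropy term, which is minus the temperature times the change in entropy.

A correction of -2.1 kcal/mol leads from 37.8 kcal/mol in electronic energy to 35.7 kcal/mol in free energy.

Four in five of 44 counted reactions of the class show a correction from -2.7 kcal/mol to -1.4 kcal/mol, median -1.9 kcal/mol; here it lies inside that range.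

What to try on a further reaction of the class: take off 1.9 kcal/mol, allow a margin of 0.8 kcal/mol; at least four cases in five stayed inside that.

What the median correction gives here, 35.9 kcal/mol, misses the computed 35.7 kcal/mol by 0.2 kcal/mol: inside the margin.

How often such an estimate holds was counted on some computed cases of the class; for further cases it may hold less often.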